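A: Start with what the forecaster could see. It had the two drawn structures, `c1n[n:5]([CH3:6])[c:8](=[O:7])o1` and `c1n[n:5][c:8]([O:7][CH3:6])o1`, the list of bonds that change, the level and the medium. It saw nothing that the calculation produced.

B: And what do the drawings alone say?

A: A methyl group sits on the ring nitrogen N5. Next to N5 stands C8, which carries the exocyclic oxygen O7. In the product the methyl carbon C6 is bonded to O7. The bond C6-N5 breaks and C6-O7 forms. The reacting atoms C6, N5, C8 and O7 make a ring of four atoms at the transition state.

B: How did the forecaster get from there to a barrier?

A: The forecaster pictured C6 bridging N5 and O7 with a partial bond to each. It reasoned that a saturated methyl carbon has no low-lying orbitals to ease such a shift. It thought that the ring's other atoms could not stabilise a charged methyl group at the bridging position. A very high barrier was therefore expected.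

B: And the geometry?

A: The forecaster argued that bonding at C6 would be poor, so both partial bonds should be long. The breaking bond to nitrogen was expected to be the longer one. The forming bond to oxygen should be somewhat shorter, since the forecaster thought of oxygen as the smaller atom with a lone pair directed toward the migrating carbon.

B: Where on the path did it put the saddle point?

A: The forecaster reasoned that the product gives up a strong carbonyl group, so the step should be mildly uphill. From that it expected a transition state that is neither early nor late.

B: Then the computed geometry. What of the forming bond?

A: The optimised saddle point has a C6-O7 distance of 2.18 Å at the transition state. On that bond, the forecast of 2.00 Å for C6-O7 was 0.18 Å too short.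

B: The bond to nitrogen?

A: It starts from a C6-N5 distance of 1.44 Å at the reactant end of the path. At the saddle point the structure shows a C6-N5 distance of 2.26 Å at the transition state. The forecast of 2.10 Å for C6-N5 was 0.16 Å too short.

B: Lengths are one gauge. How far has the bonding itself changed?

A: A convention comes in here: charges are IAO charges and bond orders are Wiberg bond orders in the IAO basis, at B3LYP-D3(BJ)/def2-SVP. The methyl carbon keeps a C6-O7 bond order of 0.37 at the transition state and a C6-N5 bond order of 0.38. In terms of progress, C6-O7 has covered 39% of the way to its product bond order, and C6-N5 has covered 62% of the way to its product bond order.

B: What is the mean of the two?

A: In the calculation, the two forming and breaking bonds have made 51% of their change in bond order on average. Regarding the place of the saddle point on the path, the blind forecast that the transition state would be central holds: the transition state is central.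

B: Do the charges move?

A: On nitrogen the analysis has N5 with a charge of -0.07 e at the reactant end of the path and N5 with a charge of -0.28 e at the transition state. For the methyl carbon it has C6 with a charge of -0.28 e at the reactant end of the path and C6 with a charge of -0.17 e at the transition state.

B: Now the energies. Under which convention?

A: This one: unless something else is named, an energy here is an electronic energy at M06-2X/def2-TZVP on geometries from B3LYP-D3(BJ)/def2-SVP in the gas phase, and a barrier is counted from the minimum at the reactant end of the path. The product side comes out with a reaction energy in electronic energy between the minima at the two ends of the path at M06-2X/def2-TZVP//B3LYP-D3(BJ)/def2-SVP in the gas phase that comes to 21.4 kcal/mol.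

B: And the height of the saddle point?

A: The other functionals come in alongside: keeping the structures of the saddle point and of the minima on both sides as B3LYP-D3(BJ)/def2-SVP gave them, the barrier in electronic energy above the minimum at the reactant end of the path in the gas phase is 85.0 kcal/mol at B3LYP-D3(BJ)/def2-SVP, 85.0 kcal/mol at ωB97M-V/def2-TZVP and 88.6 kcal/mol at M06-2X/def2-TZVP.

B: How does that compare with what was written down blind?

A: For the barrier, the blind forecast of 66.0 kcal/mol for the barrier in electronic energy above the minimum at the reactant end of the path at M06-2X/def2-TZVP//B3LYP-D3(BJ)/def2-SVP in the gas phase was 22.6 kcal/mol too low.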